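We stand at the board with what the forecaster could see: two structures, the bonds that change, and the level and medium of the work. What it could not see is any number from the calculation. So let us draw what it had in front of it, and then take the step slowly.

The step as drawn is `Br[C:8]([CH:7]=[CH2:4])=[CH2:1].COC(OC)[CH:9]=[O:2]>>COC(OC)[C@@H:9]1[CH2:1][C:8](Br)=[CH:7][CH2:4][O:2]1`.

As drawn, from left to right, this step is a hetero-Diels-Alder reaction of a diene with a heterodienophile.

Partner A is `[CH2:4]=[CH:7][C:8](=[CH2:1])Br`, which bears C1, C4, C7 and C8, and partner B is `COC([CH:9]=[O:2])OC`, which bears O2 and C9.

Let us read the drawing before we reach for anything else. The four carbons of partner A run C1, C8, C7, C4, with the bromine on C8. Partner B carries its carbonyl as C9 and O2, and the dimethoxymethyl group stands on C9. C1-C9 forms at one end and C4-O2 forms at the other. We trace the new ring with a finger: C9, C1, C8, C7, C4, O2, and back to C9. That is six atoms. In the drawn product C8-C7 rises to a double bond, while C1-C8, C7-C4 and C9-O2 each drop to a single bond.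

Now we follow the forecaster's thinking. The forecaster reasoned that an aldehyde with no Lewis acid present would be a reluctant partner. It reasoned that bringing two molecules together would add a further penalty in free energy. The forecaster judged that these two points should fix the height of the barrier. The forecaster argued that carbon-carbon bonding to the electrophilic carbonyl carbon should lead the event. The forecaster thought that C4-O2 should lag and stay the longer of the two. The forecaster concluded that the transition state should be central overall.

Let us turn to the calculation and begin with geometry. The saddle point we are looking at is the endo one, with the dimethoxymethyl group as the reference group. The optimised structure has C1-C9 measuring 2.03 Å at the transition state, and the forecast of 2.15 Å for C1-C9 turned out 0.12 Å too long, which counts as a hit.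

At the oxygen end of the ring, we find C4-O2 measuring 2.08 Å. The forecast of 2.50 Å for C4-O2 turned out 0.42 Å too long.

For scale, the finished ring carries C1-C9 measuring 1.54 Å at the product end of the path and C4-O2 measuring 1.41 Å.

We need one convention before we go on: by bond order is meant the Wiberg bond order in the IAO basis, by charge the IAO charge. At the saddle point we count C1-C9 with a bond order of 0.47 at the transition state and C4-O2 with a bond order of 0.33. Around the carbon chain we write down C8-C7 with a bond order of 1.37, C1-C8 with a bond order of 1.40 and C7-C4 with a bond order of 1.51. The carbonyl of partner B has C9-O2 with a bond order of 1.46. C1-C9 has made 48% of its change in bond order, and C4-O2 has made 33% of its change in bond order. The two forming bonds have made 40% of their change in bond order on average.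

The blind forecast that the transition state would be central holds: this is a central transition state.

What about charge? Partner A has given up 0.21 e of charge at the transition state, and partner B has taken up 0.21 e of charge at the transition state. On the oxygen we go from a charge of -0.37 e on O2 at the reactant end of the path to a charge of -0.44 e on O2 at the transition state. For the frontier orbitals of the separated partners, the gap from the HOMO of partner A to the LUMO of partner B at B3LYP-D3(BJ)/def2-SVP, 5.6 eV, and the gap from the HOMO of partner B to the LUMO of partner A at B3LYP-D3(BJ)/def2-SVP, 5.7 eV, are about the same.

Now we come to energies. Energies are given in free energy (low modes after Grimme, 1 atm) at B3LYP-D3(BJ)/def2-SVP in the gas phase and a barrier is counted from the separated molecules, unless something else is named.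

We can split the saddle point's cost between the partners. The 24.5 kcal/mol of electronic energy to distort partner A, the 13.9 kcal/mol of electronic energy to distort partner B and the electronic interaction energy of -23.5 kcal/mol between them add up to the barrier of 14.9 kcal/mol in electronic energy above the separated molecules at B3LYP-D3(BJ)/def2-SVP in the gas phase. Comparing the two partners, the electronic distortion energy of partner B at B3LYP-D3(BJ)/def2-SVP in the gas phase, 13.9 kcal/mol, is smaller than that of partner A, 24.5 kcal/mol.

Closing the ring brings a reaction energy that comes to -12.4 kcal/mol between the separate, relaxed molecules of the two sides, in free energy (low modes after Grimme, 1 atm) at B3LYP-D3(BJ)/def2-SVP in the gas phase.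

That leaves the height of the climb. We start with a barrier of 33.8 kcal/mol above the separated molecules, in free energy (low modes after Grimme, 1 atm) at M06-2X/6-31G(d)//B3LYP-D3(BJ)/def2-SVP in the gas phase. Next comes a barrier of 37.2 kcal/mol above the separated molecules, in free energy (low modes after Grimme, 1 atm) at M06-2X/def2-TZVP//B3LYP-D3(BJ)/def2-SVP in the gas phase. Then we have a barrier of 37.1 kcal/mol above the separated molecules, in free energy (low modes after Grimme, 1 atm) at ωB97M-V/def2-TZVP//B3LYP-D3(BJ)/def2-SVP in the gas phase. We finish the column with a barrier of 31.4 kcal/mol above the separated molecules, in free energy (low modes after Grimme, 1 atm) at B3LYP-D3(BJ)/def2-SVP in the gas phase.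

The blind forecast of 30.0 kcal/mol for the barrier in free energy (low modes after Grimme, 1 atm) above the separated molecules at B3LYP-D3(BJ)/def2-SVP in the gas phase turned out 1.4 kcal/mol too low, which counts as a hit.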